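`COC(OC)c1cccc[c:4]1[O:2][C:8](C)=[S:1]>>COC(OC)c1cccc[c:4]1[S:1][C:8](C)=[O:2]`

`C[C:8](=[S:1])[O:2][c:4]1ccccc1Oc1ccccc1>>C[C:8]([S:1][c:4]1ccccc1Oc1ccccc1)=[O:2]`

The two reactions drawn here belong to one class: read from left to right, each is a 1,3 shift of an aryl group from oxygen to sulfur in O-aryl thiono compounds.

Both reactions share one reacting core. Each reactant has a benzene ring in which the ring carbon C4 carries O2; O2 is bonded to C8, and C8 bears a methyl group and a double bond to S1. In both reactions, C4-S1 forms and C4-O2 breaks, so the ring passes from oxygen to sulfur. Within the core, O2-C8 rises to a double bond and C8-S1 drops to a single bond. The methyl group stays on C8 throughout. The two reactions differ in one group, which stands on the ring carbon next to C4. In the dimethoxymethyl member, that ring carbon is bonded to a carbon bearing one hydrogen and two methoxy groups. In the phenoxy member, it is bonded to an oxygen that links the ring to a second benzene ring. This group therefore stands on no atom that gains or loses a bond, but directly beside C4, an atom that does both. Each product is a thioester: C4 of the substituted ring is bonded to S1, S1 is bonded to C8, and C8 bears the methyl group and a double bond to O2.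

Which barrier is the lower is said only for gaps over 1.0 kcal/mol; both members' barriers are counted from the reactant at its lowest located minimum; the barriers are given at B3LYP-D3(BJ)/def2-SVP, in the gas phase, all of them; each structure is optimised at B3LYP-D3(BJ)/def2-SVP, and the harmonic frequencies are computed on it at the same level; for the free energies every molecule counts as an ideal gas at 1 atm and 298.15 K.

The dimethoxymethyl member comes to a barrier of 40.4 kcal/mol in electronic energy, the phenoxy member to one of 41.9 kcal/mol; the gap is 1.5 kcal/mol, and the lower barrier is the dimethoxymethyl member's.

The barriers in free energy are 39.1 kcal/mol for the dimethoxymethyl member and 40.4 kcal/mol for the phenoxy member; the dimethoxymethyl member's is the lower by 1.3 kcal/mol.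

The barriers move by -1.3 kcal/mol for the dimethoxymethyl member and by -1.5 kcal/mol for the phenoxy member between electronic energy and free energy; taken as the phenoxy member's barrier less the dimethoxymethyl member's, the gap is +1.5 kcal/mol in electronic energy and +1.3 kcal/mol in free energy, a move of 0.2 kcal/mol.

Over 160 counted pairs, made of 145 reactions of this class, a barrier's move has a median size of 1.4 kcal/mol, a gap's move one of 0.3 kcal/mol, and eight of ten gaps move by no more than 0.5 kcal/mol; 41 of the pairs have a gap that is called in electronic energy: in free energy the order is kept in 29 of these, turned round in none and too close to call in 12; this pair is one of those counted.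

As for a further pair of this class, take the gap in electronic energy as the estimate of the gap in free energy, usually to within 0.5 kcal/mol; a single barrier is another matter: its median move, 1.4 kcal/mol, is at least twice the gap's, 0.3 kcal/mol; these numbers leave aside how near the harmonic treatment comes to the truth.

Here the gap moves by 0.2 kcal/mol, which is within the allowance of 0.5 kcal/mol; and the order stands: the lower barrier is the dimethoxymethyl member's in electronic energy and in free energy.

How often such an estimate holds was counted on some computed cases of the class; for further cases it may hold less often.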